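The chain in `N#C[C:4]#[N+:5][N-:1][C:6](C(F)(F)F)=[CH2:3]>>N#C[C:4]1=[N:5][N:1]=[C:6](C(F)(F)F)[CH2:3]1` carries a cyano group on C4 and a trifluoromethyl group on C6, and C6 is also joined to the methylene end C3. Between C6 and C4 stand N1 and N5, drawn with a formal negative charge on N1 and a formal positive charge on N5. As drawn, from left to right, this step is a 1,5-electrocyclisation of an N-vinyl nitrile imine. One new bond is drawn, C4-C3, and it joins the cyano-bearing carbon to the methylene end. The product is a ring of five atoms, drawn with no formal charges. In the same step C6-C3 drops to a single bond and N1-C6 rises to a double bond, while C4-N5, drawn triple in the reactant, is drawn double in the product.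

The saddle point between these structures and the minima on both sides were optimised at B3LYP-D3(BJ)/def2-SVP in gas phase; every other level discussed here is a single point on those geometries. How high is the barrier to closing C4-C3? How far does that number differ from one level to another, and how far does the reaction energy? Unless the sentence names something else, read every energy as electronic energy at B3LYP-D3(BJ)/def2-SVP in the gas phase and every barrier as measured from the reactant at its lowest located minimum.

The shifts come ahead of the barriers themselves, and the levels come by functional and then by basis set. For the level that shares its basis set with the reference, with B3LYP-D3(BJ)/def2-SVP as the reference, B3LYP/def2-SVP//B3LYP-D3(BJ)/def2-SVP moves the barrier, counted from the reactant at its lowest located minimum, by no more than 1.0 kcal/mol, in electronic energy in the gas phase: the two values count as about the same. Turning to the second functional, with B3LYP-D3(BJ)/def2-SVP as the reference, M06-2X/6-311+G(d,p)//B3LYP-D3(BJ)/def2-SVP gives a barrier, counted from the reactant at its lowest located minimum, that is 1.9 kcal/mol lower, in electronic energy in the gas phase. With that functional's other basis set, with B3LYP-D3(BJ)/def2-SVP as the reference, M06-2X/def2-TZVP//B3LYP-D3(BJ)/def2-SVP moves the barrier, counted from the reactant at its lowest located minimum, by no more than 1.0 kcal/mol, in electronic energy in the gas phase: the two values count as about the same. The third functional closes the series: with B3LYP-D3(BJ)/def2-SVP as the reference, ωB97M-V/def2-TZVP//B3LYP-D3(BJ)/def2-SVP gives a barrier, counted from the reactant at its lowest located minimum, that is 6.6 kcal/mol lower, in electronic energy in the gas phase.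

Which heights lie behind these shifts? Keeping the structures of the saddle point and of the minima on both sides as B3LYP-D3(BJ)/def2-SVP gave them, the barrier in electronic energy above the reactant at its lowest located minimum in the gas phase is 21.8 kcal/mol at B3LYP-D3(BJ)/def2-SVP, 22.8 kcal/mol at B3LYP/def2-SVP, 19.9 kcal/mol at M06-2X/6-311+G(d,p), 20.8 kcal/mol at M06-2X/def2-TZVP and 15.2 kcal/mol at ωB97M-V/def2-TZVP.

Now the reaction energies, level by level, in the same order. The optimised structures give a reaction energy of -33.5 kcal/mol between the reactant and the product, each at its lowest located minimum, in electronic energy at B3LYP-D3(BJ)/def2-SVP in the gas phase. Beside it stands a reaction energy of -32.7 kcal/mol between the reactant and the product, each at its lowest located minimum, in electronic energy at B3LYP/def2-SVP//B3LYP-D3(BJ)/def2-SVP in the gas phase. The second functional gives a reaction energy of -44.3 kcal/mol between the reactant and the product, each at its lowest located minimum, in electronic energy at M06-2X/6-311+G(d,p)//B3LYP-D3(BJ)/def2-SVP in the gas phase. On its other basis set comes a reaction energy of -42.7 kcal/mol between the reactant and the product, each at its lowest located minimum, in electronic energy at M06-2X/def2-TZVP//B3LYP-D3(BJ)/def2-SVP in the gas phase. The third functional gives a reaction energy of -50.0 kcal/mol between the reactant and the product, each at its lowest located minimum, in electronic energy at ωB97M-V/def2-TZVP//B3LYP-D3(BJ)/def2-SVP in the gas phase.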